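`Cl/[CH:3]=[CH:5]/[CH:6]=[CH2:1].C[C:2](C=O)=[CH2:7]`

I start with the atoms that must react. C3 carries a chlorine, and C1 at the far end of the same chain is a methylene end. C2 carries a methyl group and a formyl group, and its partner C7 is a methylene end. Now I write the step out: `Cl/[CH:3]=[CH:5]/[CH:6]=[CH2:1].C[C:2](C=O)=[CH2:7]>>C[C@:2]1(C=O)[CH2:1][CH:6]=[CH:5][C@@H:3](Cl)[CH2:7]1`.

As drawn, from left to right, this step is a Diels-Alder reaction.

I read the changes off the drawing. Two bonds form: C1-C2 and C3-C7. C6-C5 rises to a double bond. C1-C6, C5-C3 and C2-C7 each drop to a single bond. The drawn product holds a six-membered ring through C1, C6, C5, C3, C7 and C2.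

Now the saddle point. There the reacting atoms form a ring of six atoms. It is endo, with the formyl group as the reference group, and s-cis. The saddle point and the minima on both sides were optimised at B3LYP-D3(BJ)/def2-SVP. Every other level here is a single point on those geometries.

I have three questions. What does each other level do to the barrier? How high is the barrier at each level? What does the reaction energy come to at each level?

Before any energy, I fix the convention: the level is B3LYP-D3(BJ)/def2-SVP in the gas phase, the energies are given in electronic energy and a barrier is counted from the separated molecules, unless something else is named.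

I take the shifts one at a time and keep to one order. From B3LYP-D3(BJ)/def2-SVP to B3LYP/6-31G(d)//B3LYP-D3(BJ)/def2-SVP the barrier, counted from the separated molecules, rises by 10.6 kcal/mol; both barriers are in electronic energy in the gas phase. Then I take a second single point: from B3LYP-D3(BJ)/def2-SVP to M06-2X/6-311+G(d,p)//B3LYP-D3(BJ)/def2-SVP the barrier, counted from the separated molecules, rises by 3.9 kcal/mol; both barriers are in electronic energy in the gas phase. The next two levels share a name up to the basis set, and I treat them as a pair. From B3LYP-D3(BJ)/def2-SVP to PBE0-D3(BJ)/def2-SVP//B3LYP-D3(BJ)/def2-SVP the barrier, counted from the separated molecules, falls by 1.6 kcal/mol; both barriers are in electronic energy in the gas phase. From B3LYP-D3(BJ)/def2-SVP to PBE0-D3(BJ)/def2-TZVP//B3LYP-D3(BJ)/def2-SVP the barrier, counted from the separated molecules, rises by 1.6 kcal/mol; both barriers are in electronic energy in the gas phase. One level remains. From B3LYP-D3(BJ)/def2-SVP to ωB97X-D/6-311+G(d,p)//B3LYP-D3(BJ)/def2-SVP the barrier, counted from the separated molecules, rises by 6.1 kcal/mol; both barriers are in electronic energy in the gas phase.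

Now I want the barriers themselves, in that same order, with the geometry's own level at the head. One set of structures, the saddle point and the minima on both sides as optimised at B3LYP-D3(BJ)/def2-SVP, gives a barrier in electronic energy above the separated molecules in the gas phase of 13.5 kcal/mol at B3LYP-D3(BJ)/def2-SVP, 24.1 kcal/mol at B3LYP/6-31G(d), 17.4 kcal/mol at M06-2X/6-311+G(d,p), 11.9 kcal/mol at PBE0-D3(BJ)/def2-SVP, 15.1 kcal/mol at PBE0-D3(BJ)/def2-TZVP and 19.6 kcal/mol at ωB97X-D/6-311+G(d,p).

Next I turn to the two ends of the path, and I keep the order once more. I begin with a reaction energy that comes to -42.8 kcal/mol in electronic energy between the separate, relaxed molecules of the two sides at B3LYP-D3(BJ)/def2-SVP in the gas phase. Beside it I write a reaction energy that comes to -32.0 kcal/mol in electronic energy between the separate, relaxed molecules of the two sides at B3LYP/6-31G(d)//B3LYP-D3(BJ)/def2-SVP in the gas phase. Then I note a reaction energy that comes to -45.1 kcal/mol in electronic energy between the separate, relaxed molecules of the two sides at M06-2X/6-311+G(d,p)//B3LYP-D3(BJ)/def2-SVP in the gas phase. The pair comes next, with a reaction energy that comes to -52.2 kcal/mol in electronic energy between the separate, relaxed molecules of the two sides at PBE0-D3(BJ)/def2-SVP//B3LYP-D3(BJ)/def2-SVP in the gas phase and a reaction energy that comes to -45.2 kcal/mol in electronic energy between the separate, relaxed molecules of the two sides at PBE0-D3(BJ)/def2-TZVP//B3LYP-D3(BJ)/def2-SVP in the gas phase. The list closes with a reaction energy that comes to -45.1 kcal/mol in electronic energy between the separate, relaxed molecules of the two sides at ωB97X-D/6-311+G(d,p)//B3LYP-D3(BJ)/def2-SVP in the gas phase.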